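Which groups sit on the reacting atoms of `C[C:4]#[N+:6][C-:1](c1ccccc1Cl)[CH:8]=[CH2:2]>>C[C:4]1=[N:6][C:1](c2ccccc2Cl)=[CH:8][CH2:2]1`? C4 carries a methyl group, and C1 carries a chlorophenyl group with its chlorine ortho to the point of attachment. C8 and C2 carry hydrogen alone: one on C8 and two on C2, which is a methylene end.

The step drawn here, read from left to right, is a 1,5-electrocyclisation of a C-vinyl nitrile ylide.

How are these atoms linked in the reactant? They make an open chain of five: C4 is triply bonded to N6, N6 is singly bonded to C1, C1 is singly bonded to C8, and C8 is doubly bonded to C2. The formal charges stand inside that chain, plus on N6 and minus on C1. Each end of the chain is a carbon of a multiple bond: C4 in the triple bond, C2 in the double bond.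

Which bonds change as drawn? The two ends of the chain join: C4-C2 forms, and it is the one bond that forms in the step. No bond breaks. C4-N6 drops from a triple to a double bond, C8-C2 drops to a single bond, and C1-C8 rises to a double bond. C1-N6 is drawn single on both sides of the arrow. The benzene ring, its chlorine and the methyl group change no bond as drawn.

What is new in the product? A five-membered ring, closed by C4-C2, with nitrogen as its one atom other than carbon. Its double bonds are C4-N6 and C1-C8, and it carries no formal charges. C4 now bears the methyl group, and C2 is a ring methylene between C4 and C8.

Barriers from the reactant at its lowest located minimum, in electronic energy, in the gas phase, on geometries optimised at B3LYP-D3(BJ)/def2-SVP. 12.9 kcal/mol at B3LYP-D3(BJ)/def2-SVP, 10.0 kcal/mol at ωB97M-V/def2-TZVP: this step's barrier moves by -2.9 kcal/mol between the two. For that change the class's median is -2.7 kcal/mol over 66 steps computed alike; eight of ten lie between -3.4 kcal/mol and -2.2 kcal/mol; this step lies inside that span. A next step of this class computed alike: its barrier at B3LYP-D3(BJ)/def2-SVP plus the class's median, give or take 0.7 kcal/mol, is what to expect at ωB97M-V/def2-TZVP: it held in eight of ten or more of these steps. This step's own sum, 10.2 kcal/mol, misses its barrier at ωB97M-V/def2-TZVP by 0.2 kcal/mol: within the allowance; with nothing added the two barriers lie 2.9 kcal/mol apart; this step is itself among the 66 steps counted.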